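Let us put the reaction on the board, methyl member first: `C[C:1]1=[CH:2][CH:9]=[CH:8]CC1.C[C:6]#[C:5]C#N>>C[C@:1]12CC[C@H:8]([CH:9]=[CH:2]1)[C:6](C)=[C:5]2C#N`. We start with the ring, `C[C:1]1=[CH:2][CH:9]=[CH:8]CC1`: six atoms, a diene running from C1 through C2 and C9 to C8, and a methyl group on C1. C8, the other end of the diene, carries a hydrogen and no group. The partner, `C[C:6]#[C:5]C#N`, has a triple bond between C5 and C6, with the cyano group on C5 and a methyl group on C6. Two new bonds form, C1-C5 and C8-C6. Now the one change: in `Cl[C:1]1=[CH:2][CH:9]=[CH:8]CC1` a chlorine stands on C1 where the methyl group stood, and the partner stays the same. The group we vary sits directly on an atom that gains a bond.

What should such a swap do? The forecaster reasoned that the cyano group would leave the triple bond short of electrons and that the diene's electron richness would drive the reaction. It reasoned that the methyl group would act as a mild donor and raise the diene's occupied frontier level. The forecaster judged that chlorine would act as a net withdrawer and leave the diene less nucleophilic. The forecaster expected the methyl member to have the lower barrier, by a gap typical of swapping a weak donor for a weak acceptor at a diene terminus.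

The setting, unless another is named: electronic energy, ωB97M-V/def2-TZVP//B3LYP-D3(BJ)/def2-SVP, the gas phase, with a barrier measured from the separated molecules. The blind forecast that the methyl member would have the lower barrier holds: the barrier in electronic energy above the separated molecules at ωB97M-V/def2-TZVP//B3LYP-D3(BJ)/def2-SVP in the gas phase for the methyl member, 22.1 kcal/mol, is lower than that for the chloro member, 23.4 kcal/mol. As to the size of the gap, the blind forecast of 2.0 kcal/mol for the gap by which the methyl member would lie below the other, both barriers taken in electronic energy above the separated molecules at ωB97M-V/def2-TZVP//B3LYP-D3(BJ)/def2-SVP in the gas phase, came out 0.7 kcal/mol too large, which counts as a hit. Going from methyl to chloro on C1, the barrier in electronic energy above the separated molecules at ωB97M-V/def2-TZVP//B3LYP-D3(BJ)/def2-SVP in the gas phase of the chloro member lies 1.3 kcal/mol above that of the methyl member.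

Let us now stand at each saddle point, and settle our terms first: by bond order is meant the Wiberg bond order in the IAO basis, by charge the IAO charge, at B3LYP-D3(BJ)/def2-SVP. The varied group stands on C1. The bond to ask about next is the one that closes there, C1-C5. C1-C5 at the transition state of the methyl member, 2.73 Å, is longer than that bond at the transition state of the chloro member, 2.57 Å. Now we walk to the other end of the diene. C8-C6 at the transition state of the methyl member, 2.01 Å, is shorter than that bond at the transition state of the chloro member, 2.08 Å. How does each member divide the work between its two new bonds? At the transition state of the methyl member, C8-C6 is further along than C1-C5, and at the transition state of the chloro member, C8-C6 is further along than C1-C5. Along the path as a whole, the transition state is early in both members.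

Back on C1, we look at the charge: the charge on C1 at the transition state of the chloro member, 0.03 e, is more negative than that at the transition state of the methyl member, 0.08 e. Elsewhere, the two members are about the same in the charge on C8, the charge on C5 and the charge on C6, all at the transition state. Where does the step end? The reaction energy in electronic energy between the separate, relaxed molecules of the two sides at ωB97M-V/def2-TZVP//B3LYP-D3(BJ)/def2-SVP in the gas phase for the methyl member, -52.8 kcal/mol, is lower than that for the chloro member, -50.5 kcal/mol. We add a second pair of barriers to the board: the barrier in electronic energy above the separated molecules at B3LYP-D3(BJ)/def2-SVP in the gas phase for the methyl member, 14.2 kcal/mol, is lower than that for the chloro member, 16.4 kcal/mol.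

Now, which distance at the transition state goes with the barrier in this pair?

In this pair the lower barrier in electronic energy above the separated molecules at ωB97M-V/def2-TZVP//B3LYP-D3(BJ)/def2-SVP in the gas phase goes with the shorter C8-C6 distance at the transition state.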